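What does it cost to make the one new carbon-carbon bond of this step? The reaction as drawn is `C/[C:9](c1ccc(cc1)F)=[NH+:3]\c1c2c(ncn1)n(cc2C#N)Cc1c(cccc1)C.[nH:4]1[c:8]([cH:6]cc1)C.c1(OP(Oc2ccccc2)(=O)[O-])ccccc1>>Cc1c(Cn2c3ncnc(c3c(c2)C#N)[NH:3][C@@:9](c2ccc(cc2)F)(C)[C@@H:6]2[C:8](C)=[NH+:4]C=C2)cccc1.O=P(Oc1ccccc1)(Oc1ccccc1)[O-]`. What happens here is an addition of an indole or pyrrole to an iminium ion, with a phosphate beside both. In the substrate, N3 carries the formal positive charge and a double bond to C9. C9 also bears a methyl group and a para-fluorophenyl ring, and N3 stands on the pyrimidine ring of a fused two-ring system that carries a cyano group. In the pyrrole, C6 is a ring carbon with one hydrogen; its neighbour C8 bears the methyl group and is bonded to N4, the ring nitrogen with its hydrogen. The diphenyl phosphate is drawn the same on both sides of the arrow. One bond forms, C9-C6, and no drawn bond breaks. C9-N3 becomes a single bond, C6-C8 drops to a single bond, and C8-N4 rises to a double bond. In the product the formal positive charge stands on N4, and N3 is a neutral nitrogen bearing one hydrogen. C9 has four single bonds, to N3, C6, the methyl carbon and the fluorophenyl ring.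

How long is the new bond at the transition state, and how far have these bonds changed there? The optimised structures have C9-C6 at 2.18 Å in the transition state and C9-C6 at 1.59 Å at the path's product end. Here GFN2-xTB gave the bond orders, of Wiberg's kind. Around C9 the saddle point carries a C9-C6 bond order of 0.32 at the transition state and a C9-N3 bond order of 1.32. In the ring of the pyrrole it carries a C6-C8 bond order of 1.26 and a C8-N4 bond order of 1.39.

How high is the saddle point, and where does the product lie? Now the energies: counting starts at the starting minimum, in gas-phase electronic energy, if nothing else is said; at the reactant end the molecules lie together as one complex. Behind both geometries and energies stands OrbMol v2, which is a neural network potential. The calculation gives this step a barrier that comes to 16.9 kcal/mol. For the product, this step carries a reaction energy of 7.4 kcal/mol between the two end minima, with the products still together as an ion pair. The path was followed from a single starting conformer. The potential stands in for ωB97M-V/def2-TZVPD. To match DFT on like steps, the energy of the saddle point was raised by four tenths of a kcal/mol.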